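`C[Si:4](C)(c1c(F)c(F)c(F)c(F)c1F)[CH2:8][C:7]#[N:2]`

Si4-N2 forms and Si4-C8 breaks in `C[Si:4](C)(c1c(F)c(F)c(F)c(F)c1F)[CH2:8][C:7]#[N:2]>>C[Si:4](C)(c1c(F)c(F)c(F)c(F)c1F)[N:2]=[C:7]=[CH2:8]`. What can be read from the drawing alone? Silicon carries two methyl groups and a phenyl ring bearing five fluorine atoms, and on the left it is bonded to C8, the methylene carbon beside the cyano group. On the right it is bonded to N2, at the end of the chain N2, C7, C8. C8-C7 rises to a double bond, and C7-N2, drawn triple on the left, is drawn double on the right. The step drawn here, read from left to right, is a 1,3 shift of silicon from carbon to nitrogen in alpha-silyl nitriles.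

The saddle point and the minima on both sides were optimised at B3LYP-D3(BJ)/def2-SVP, and every other level is a single point on those geometries. That leaves three things to establish. How high is the barrier? What number does each other level give for this one saddle point? And how large is each difference?

A convention has to be fixed before any energy: unless something else is named, an energy here is an electronic energy at B3LYP-D3(BJ)/def2-SVP in the gas phase and a barrier is counted from the reactant at its lowest located minimum. On that footing, the step needs a 54.8 kcal/mol barrier at B3LYP-D3(BJ)/def2-SVP in the gas phase, in electronic energy, above the reactant at its lowest located minimum. Is that figure tied to one level? The calculation gives a 53.9 kcal/mol barrier at M06-2X/6-31G(d)//B3LYP-D3(BJ)/def2-SVP in the gas phase, in electronic energy, above the reactant at its lowest located minimum. Next comes a 54.2 kcal/mol barrier at M06-2X/6-311+G(d,p)//B3LYP-D3(BJ)/def2-SVP in the gas phase, in electronic energy, above the reactant at its lowest located minimum. A further level brings a 50.8 kcal/mol barrier at PBE0-D3(BJ)/def2-TZVP//B3LYP-D3(BJ)/def2-SVP in the gas phase, in electronic energy, above the reactant at its lowest located minimum. The last pair opens with a 57.7 kcal/mol barrier at ωB97X-D/def2-SVP//B3LYP-D3(BJ)/def2-SVP in the gas phase, in electronic energy, above the reactant at its lowest located minimum. Its partner on the other basis set stands at a 54.8 kcal/mol barrier at ωB97X-D/def2-TZVP//B3LYP-D3(BJ)/def2-SVP in the gas phase, in electronic energy, above the reactant at its lowest located minimum.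

What separates the two minima themselves? The step comes with a reaction energy of 6.9 kcal/mol at B3LYP-D3(BJ)/def2-SVP in the gas phase, in electronic energy, between the reactant and the product, each at its lowest located minimum. Next stand a reaction energy of 10.9 kcal/mol at M06-2X/6-31G(d)//B3LYP-D3(BJ)/def2-SVP in the gas phase, in electronic energy, between the reactant and the product, each at its lowest located minimum and a reaction energy of 9.5 kcal/mol at M06-2X/6-311+G(d,p)//B3LYP-D3(BJ)/def2-SVP in the gas phase, in electronic energy, between the reactant and the product, each at its lowest located minimum. After them comes a reaction energy of 6.4 kcal/mol at PBE0-D3(BJ)/def2-TZVP//B3LYP-D3(BJ)/def2-SVP in the gas phase, in electronic energy, between the reactant and the product, each at its lowest located minimum. The last pair is a reaction energy of 9.7 kcal/mol at ωB97X-D/def2-SVP//B3LYP-D3(BJ)/def2-SVP in the gas phase, in electronic energy, between the reactant and the product, each at its lowest located minimum and a reaction energy of 8.1 kcal/mol at ωB97X-D/def2-TZVP//B3LYP-D3(BJ)/def2-SVP in the gas phase, in electronic energy, between the reactant and the product, each at its lowest located minimum.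

A sceptic still wants each difference in barrier stated on its own, measured against the level of the geometry, so the levels are taken once more in the same order. In electronic energy in the gas phase, the change from B3LYP-D3(BJ)/def2-SVP to M06-2X/6-31G(d)//B3LYP-D3(BJ)/def2-SVP moves the barrier, counted from the reactant at its lowest located minimum, by 0.9 kcal/mol: the two values count as about the same. For the second basis set, in electronic energy in the gas phase, the change from B3LYP-D3(BJ)/def2-SVP to M06-2X/6-311+G(d,p)//B3LYP-D3(BJ)/def2-SVP moves the barrier, counted from the reactant at its lowest located minimum, by 0.6 kcal/mol: the two values count as about the same. Then, in electronic energy in the gas phase, the change from B3LYP-D3(BJ)/def2-SVP to PBE0-D3(BJ)/def2-TZVP//B3LYP-D3(BJ)/def2-SVP lowers the barrier, counted from the reactant at its lowest located minimum, by 4.0 kcal/mol. The next case is this: in electronic energy in the gas phase, the change from B3LYP-D3(BJ)/def2-SVP to ωB97X-D/def2-SVP//B3LYP-D3(BJ)/def2-SVP raises the barrier, counted from the reactant at its lowest located minimum, by 2.9 kcal/mol. Finally, in electronic energy in the gas phase, the change from B3LYP-D3(BJ)/def2-SVP to ωB97X-D/def2-TZVP//B3LYP-D3(BJ)/def2-SVP moves the barrier, counted from the reactant at its lowest located minimum, by 0.0 kcal/mol: the two values count as about the same.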